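`O=[C:1]=[CH:8]Br.FC(F)[CH:3]=[O:4]`

Start with what you can read off the drawings. The ketene `O=[C:1]=[CH:8]Br` carries bromine on its terminal carbon C8, and its central carbon C1 holds the oxygen. The aldehyde partner brings its carbonyl carbon C3 and its oxygen O4. What must happen? C8-C3 forms and C1-O4 forms, and these two new bonds close a ring. C8-C1 drops to a single bond, and C3-O4 drops to a single bond. For the difluoromethyl member the whole step is `O=[C:1]=[CH:8]Br.FC(F)[CH:3]=[O:4]>>O=[C:1]1[C@H:8](Br)[C@H:3](C(F)F)[O:4]1`.

What is changed? One group, and it stands directly on C3, an atom that gains a bond. The difluoromethyl member starts from the aldehyde `O=CC(F)F`, the other member from the aldehyde `O=CC1OCCO1`.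

What would you expect from the structures alone? The forecaster reasoned that both groups would withdraw electrons. The forecaster judged that two fluorines on the carbon attached to C3 would pull harder than the two ring oxygens of the other group. It expected that pull to make C3 a better acceptor. The forecaster thought the closure of C8-C3 would settle how high the energy climbs. It reasoned that bromine on C8 would blunt that carbon and call for a strongly electrophilic partner. The forecaster concluded that the difluoromethyl member would have the lower barrier, and it guessed at the size of the gap.

Now to the calculation: what follows is electronic energy at ωB97M-V/def2-TZVP on geometries from B3LYP-D3(BJ)/def2-SVP in the gas phase wherever nothing else is named, with each barrier counted from the separated molecules. The blind forecast that the difluoromethyl member would have the lower barrier does not hold: the barrier in electronic energy above the separated molecules at ωB97M-V/def2-TZVP//B3LYP-D3(BJ)/def2-SVP in the gas phase for the difluoromethyl member, 18.5 kcal/mol, is higher than that for the 1,3-dioxolan-2-yl member, 16.6 kcal/mol. On the gap itself, the blind forecast of 2.0 kcal/mol for the gap by which the difluoromethyl member would lie below the other, both barriers taken in electronic energy above the separated molecules at ωB97M-V/def2-TZVP//B3LYP-D3(BJ)/def2-SVP in the gas phase, came out 3.9 kcal/mol too large. Setting the two members side by side, the barrier in electronic energy above the separated molecules at ωB97M-V/def2-TZVP//B3LYP-D3(BJ)/def2-SVP in the gas phase of the 1,3-dioxolan-2-yl member lies 1.9 kcal/mol below that of the difluoromethyl member.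

Now take the two transition states, and judge for yourself what you make of them. One convention comes in here: the bond orders are of Wiberg's kind, in the IAO basis, at B3LYP-D3(BJ)/def2-SVP. The group stands on C3. The bond to ask about next is C8-C3. C8-C3 at the transition state of the 1,3-dioxolan-2-yl member, 2.23 Å, is longer than that bond at the transition state of the difluoromethyl member, 2.18 Å. Now C1-O4, the other new bond. The optimised structures have C1-O4 measuring 1.96 Å at the transition state of the difluoromethyl member and C1-O4 measuring 1.93 Å at the transition state of the 1,3-dioxolan-2-yl member.

How far has each member come, and how evenly? The two members are about the same in the mean share of their change in bond order that the two forming bonds have made and the synchronicity, all at the transition state. Where on the path do these saddle points stand? The transition state is early in both members.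

And where does the step end? The reaction energy in electronic energy between the separate, relaxed molecules of the two sides at ωB97M-V/def2-TZVP//B3LYP-D3(BJ)/def2-SVP in the gas phase for the difluoromethyl member, -38.8 kcal/mol, is higher than that for the 1,3-dioxolan-2-yl member, -40.2 kcal/mol.

What about the level that supplied the geometries? The barrier in electronic energy above the separated molecules at B3LYP-D3(BJ)/def2-SVP in the gas phase for the difluoromethyl member, 14.5 kcal/mol, is higher than that for the 1,3-dioxolan-2-yl member, 11.6 kcal/mol.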